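`COC(OC)[S@:6](=O)[O:2][CH2:5][CH:4]=[C:1](C)C`

Bonds to make and break: C1-S6 and C5-O2, both labelled in `COC(OC)[S@:6](=O)[O:2][CH2:5][CH:4]=[C:1](C)C>>COC(OC)[S:6](=O)(=[O:2])[C:1](C)(C)[CH:4]=[CH2:5]`. As drawn, from left to right, this step is a [2,3] rearrangement of an allyl sulfinate to an allyl sulfone.

Reactant first. S6 is drawn as a stereocentre and carries three groups: one oxo oxygen, O2, and a carbon bearing two methoxy groups and one hydrogen. O2 links S6 to C5, a methylene carbon. C5 is joined to C4, which has one hydrogen, and C4 is double-bonded to C1, which carries two methyl groups. The chain from sulfur therefore runs S6, O2, C5, C4, C1, with the alkene at its far end.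

Now the changes. C1-S6 forms and C5-O2 breaks. C1-C4 drops to a single bond, C4-C5 rises to a double bond, and O2-S6 rises to a double bond. At the saddle point the reacting atoms form a ring of five atoms. In the product, S6 bears two oxo oxygens and a new bond to C1, C1 is a quaternary carbon, and C5 is a terminal methylene.

Geometries from B3LYP-D3(BJ)/def2-SVP; on them electronic energies in the gas phase, barriers from the reactant at its lowest located minimum. The barrier of this step: 28.0 kcal/mol at B3LYP-D3(BJ)/def2-SVP; 32.0 kcal/mol at ωB97M-V/def2-TZVP; the move, +4.0 kcal/mol. In its class 98 steps are computed alike, median move +0.7 kcal/mol; eight of ten moves range from -0.7 kcal/mol to +1.6 kcal/mol: this step lies over the upper end of that span. The class's median move, +0.7 kcal/mol, is smaller than the allowance, so it is the allowance that counts; the class's median added to the barrier at B3LYP-D3(BJ)/def2-SVP estimates the barrier at ωB97M-V/def2-TZVP for a next step computed alike, 1.4 kcal/mol being the allowance: eight of ten or more of the counted steps lay inside. This step's own barriers, 28.0 kcal/mol at B3LYP-D3(BJ)/def2-SVP and 32.0 kcal/mol at ωB97M-V/def2-TZVP, differ by 4.0 kcal/mol; after the median is added the sum, 28.7 kcal/mol, stands 3.3 kcal/mol away, outside the allowance. This step does not belong to the 98 steps counted.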